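Question: how does `[NH2:5][CH2:4]C(=O)C(N)=O` give up dihydrogen from a single carbon, where on the path does the transition state lie, and how high is the barrier?

Start with what the drawn structures show. C4 is a methylene carbon that carries H4a and H4b. Its other two neighbours are the amino nitrogen N5 and the carbon of a ketone group, and behind that ketone sits a primary amide. The labelled reaction is `NC(=O)C(=O)[CH2:4][NH2:5]>>NC(=O)C(=O)[C-:4]=[NH2+:5].[H][H]`. C4-H4a breaks, C4-H4b breaks, and H4a-H4b forms, so both hydrogens leave from one and the same carbon. In the product `NC(=O)C(=O)[C-:4]=[NH2+:5]` C4 keeps two neighbours only, it is drawn with a negative formal charge, and N5 is drawn with a positive one; C4-N5 rises to a double bond. The reacting atoms C4, H4a and H4b make a ring of three atoms at the transition state.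

What would one expect from these structures alone? The forecaster reasoned that the two hydrogens must close on each other while still held by C4. It thought that such a tight three-centre passage should cost a great deal of energy, and that the amino and acyl groups on C4 would trim the cost somewhat. The forecaster judged the step to be strongly uphill, so it expected a transition state that looks like the product, a late one. The forecaster pictured H4a as starting to leave first and swinging toward H4b, and it expected H4b to detach as the new bond closes. The forecaster held that the whole event would still be a single passage with no intermediate, a path in one stage.

Now follow the path from the reactant end. Two conventions are needed for that. For the energies, barriers are counted from the minimum at the reactant end of the path; unless something else is named they are given in electronic energy, in the gas phase, at B3LYP-D3(BJ)/def2-SVP. For the bonds, the bond orders are of Wiberg's kind, in the IAO basis.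

The thing to look at near the start is the distance between the two hydrogens and the hold that C4 has on each of them: 5% into the stretch of the path in which the bonds change, the electronic energy at B3LYP-D3(BJ)/def2-SVP in the gas phase stands at 29.7 kcal/mol above the minimum at the reactant end of the path; H4a-H4b is 1.40 Å long (bond order 0.02), C4-H4a is 1.19 Å long (0.82), C4-H4b is 1.11 Å long (0.88).

Next comes the question of where the top of the path lies. The calculation places it as follows: the transition state lies at 50% of the stretch of the path in which the bonds change. On the position of that point, the blind forecast that the transition state would be late does not hold: judged by how far the bond changes have come, the transition state is central.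

How high is the top? The calculation gives a barrier of 71.7 kcal/mol in electronic energy above the minimum at the reactant end of the path at B3LYP-D3(BJ)/def2-SVP in the gas phase. A single-point energy on the same geometry gives a barrier of 77.6 kcal/mol in electronic energy above the minimum at the reactant end of the path at ωB97M-V/def2-TZVP//B3LYP-D3(BJ)/def2-SVP in the gas phase. On the height, the blind forecast of 78.0 kcal/mol for the barrier in electronic energy above the minimum at the reactant end of the path at B3LYP-D3(BJ)/def2-SVP in the gas phase came out 6.3 kcal/mol too high.

Do the two bonds from C4 to hydrogen go one by one? On the sequence, the blind forecast that C4-H4a would change before C4-H4b along the path has the numbers leaning in its favour: they put C4-H4a ahead, though not by enough on every measure for a firm call.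

Does the path show any pause on the way? On its shape, the forecast that the path would run in one stage holds: the path has a single stage.

What remains is the product end, where the thing to check is whether the dihydrogen molecule is complete and what is left of its ties to C4: 97% into the stretch of the path in which the bonds change, the electronic energy at B3LYP-D3(BJ)/def2-SVP in the gas phase stands at 64.5 kcal/mol above the minimum at the reactant end of the path; H4a-H4b is 0.78 Å long (bond order 0.92), C4-H4a is 2.47 Å long (0.04), C4-H4b is 1.98 Å long (0.07).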